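`C[Si](C)(C)[C:5](=[CH2:6])[CH-:9][N+:7]#[C:2]C>>C[Si](C)(C)[C:5]1=[CH:9][N:7]=[C:2](C)[CH2:6]1`

`C[C:2]#[N+:7][CH-:9][C:5](C(F)(F)F)=[CH2:6]>>C[C:2]1=[N:7][CH:9]=[C:5](C(F)(F)F)[CH2:6]1`

As drawn, from left to right, either reaction is a 1,5-electrocyclisation of a C-vinyl nitrile ylide.

The single change between the two structures is the group on C5: a trimethylsilyl group in the trimethylsilyl member, a trifluoromethyl group in the trifluoromethyl member. Every other atom of the two reactants is the same. Each reactant is an open chain with two formal charges, a positive charge on N7 and a negative charge on C9. C2 bears a methyl group and is triply bonded to N7; N7 is bonded to C9, which carries one hydrogen; C9 is bonded to C5; and C5 is doubly bonded to the terminal methylene carbon C6. Both members undergo the same change of bonds. The new bond C2-C6 forms between the methyl-bearing carbon and the methylene end, and no bond breaks. C5-C6 drops to a single bond, C9-C5 rises to a double bond, and C2-N7 is drawn as a double bond in the product in place of the triple bond of the reactant. The varied group stands on neither atom of the new bond: it is attached to C5, the atom next to C6. Each product is a neutral five-membered ring of one nitrogen atom and four carbons, carrying a methyl group and the group of its member.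

At 1.0 kcal/mol or less a gap counts as too close to call; the level B3LYP-D3(BJ)/def2-SVP and the gas phase hold for every barrier here; both kinds of energy rest on the geometries computed at B3LYP-D3(BJ)/def2-SVP, and the harmonic frequencies are computed there too; the zero of both barriers is the reactant at its lowest located minimum; the free energies are for 298.15 K, each molecule taken as an ideal gas at 1 atm.

The trimethylsilyl member comes to a barrier of 13.4 kcal/mol in electronic energy, the trifluoromethyl member to one of 13.6 kcal/mol; the gap, 0.2 kcal/mol, is too close to call.

In free energy one finds a barrier of 12.6 kcal/mol for the trimethylsilyl member and of 14.0 kcal/mol for the trifluoromethyl member, a gap of 1.4 kcal/mol with the trimethylsilyl member as the lower.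

With the change of the kind of energy the trimethylsilyl member's barrier moves by -0.8 kcal/mol and the trifluoromethyl member's by +0.4 kcal/mol; taken as the trifluoromethyl member's barrier less the trimethylsilyl member's, the gap is +0.2 kcal/mol in electronic energy and +1.4 kcal/mol in free energy, a move of 1.2 kcal/mol.

Among 112 counted pairs that 98 reactions of the class form, a barrier's move has a median size of 0.8 kcal/mol, a gap's move one of 0.4 kcal/mol, and eight of ten gaps move by no more than 1.1 kcal/mol; where the gap is called in electronic energy, in 57 pairs, the order holds in free energy in 43, turns in 1 and is too close to call in 13; the count holds this pair too.

Turning to a further pair of the class, carry the gap over from electronic energy to free energy unchanged and allow 1.1 kcal/mol, which covers eight cases of ten; against a gap's 0.4 kcal/mol, a barrier's own median move is 0.8 kcal/mol: twice as much or more; what is counted is how the change of the kind of energy carries through a pair, not the error of the harmonic treatment.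

Here the gap moves by 1.2 kcal/mol and so lies beyond the 1.1 kcal/mol that eight of ten keep; too close to call in electronic energy, the pair's order is called in free energy: the trimethylsilyl member has the lower barrier.

How often such an estimate holds was counted on some computed cases of the class; for further cases it may hold less often.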